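Seeing the two structures, the forecaster thought at once of a ring closure in which one molecule adds by its two ends across the double bond of the other. The starting materials are `[O-:3][N+:2]#[C:9]Br` and `[CH2:5]=[C:6](C)C`, and the product is `C[C:6]1(C)[CH2:5][O:3][N:2]=[C:9]1Br`, a ring of five atoms as drawn. Two new bonds are needed: C9-C6 forms and O3-C5 forms. No bond is broken outright. C6 carries the two methyl groups and C5 is the methylene end; C9 carries the bromine.

The forecaster reasoned that the two methyl groups make the alkene the giving side, and that its electrons would flow into an empty orbital sitting mainly on C9. It reasoned that the alkene's donor orbital leans toward C5. In the pairing at hand C9 goes to C6, so the forecaster judged the electronic preference and the bond pairing to be mismatched. It also expected the methyl groups on C6 to get in the way of the carbon that bears bromine. The forecaster concluded that the barrier should be somewhat more demanding than is usual for this kind of addition. For the geometry, the forecaster expected the oxygen end to close in on the open methylene carbon more tightly, and it expected the carbon-carbon contact to stay the longer of the two. The forecaster pictured the double bond as already twisted and pyramidalized at the saddle point, so it expected a central transition state.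

Now to the computed result, and names come before anything else: partner A is `[O-:3][N+:2]#[C:9]Br`, which bears N2, O3 and C9, and partner B is `[CH2:5]=[C:6](C)C`, which bears C5 and C6. The path has a single stage, and the saddle point, where the reacting atoms make a ring of five, carries a single imaginary frequency of 375i cm-1. The optimised structure has C9-C6 measuring 2.30 Å at the transition state. On this carbon-carbon distance, the forecast of 2.30 Å for C9-C6 came out exactly right, which counts as a hit. The other contact appears as O3-C5 measuring 2.36 Å. The forecast of 2.15 Å for O3-C5 came out 0.21 Å too short. The guess that the carbon-carbon contact would stay the longer of the two does not hold: it is slightly the shorter.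

How far have the bonds come at that point? A convention is needed here: the bond orders are of Wiberg's kind, in the IAO basis and the charges are IAO charges, at B3LYP-D3(BJ)/def2-SVP. Counted that way, C9-C6 has covered 26% of the way to its product bond order at the transition state, and O3-C5 has covered 23% of the way to its product bond order. The old double bond of partner B keeps a bond order of 1.63 for C6-C5. As to where the saddle point lies along the path, the blind forecast that the transition state would be central does not hold: the saddle point is early.

What does bending the two molecules cost? For the energies, the level is ωB97M-V/def2-TZVP//B3LYP-D3(BJ)/def2-SVP in the gas phase and the energies are given in electronic energy, unless something else is named; a barrier is counted from the complex of the two partners. Splitting the climb into its parts, the calculation finds that the electronic distortion energy of partner B at B3LYP-D3(BJ)/def2-SVP in the gas phase, 5.2 kcal/mol, is smaller than that of partner A, 16.6 kcal/mol. Against this stands an electronic interaction energy of -13.8 kcal/mol between the two distorted partners at the transition state at B3LYP-D3(BJ)/def2-SVP in the gas phase. The ring closure itself comes with a reaction energy of -52.9 kcal/mol in electronic energy between the minima at the two ends of the path at ωB97M-V/def2-TZVP//B3LYP-D3(BJ)/def2-SVP in the gas phase. The height of the climb depends on the method chosen: keeping the structures of the saddle point and of the minima on both sides as B3LYP-D3(BJ)/def2-SVP gave them, the barrier in electronic energy above the complex of the two partners in the gas phase is 13.4 kcal/mol at B3LYP-D3(BJ)/def2-SVP, 16.7 kcal/mol at M06-2X/6-31G(d), 13.7 kcal/mol at PBE0-D3(BJ)/def2-SVP, 14.0 kcal/mol at PBE0-D3(BJ)/def2-TZVP and 16.9 kcal/mol at ωB97M-V/def2-TZVP. For that last value, the blind forecast of 15.0 kcal/mol for the barrier in electronic energy above the complex of the two partners at ωB97M-V/def2-TZVP//B3LYP-D3(BJ)/def2-SVP in the gas phase came out 1.9 kcal/mol too low, which counts as a hit.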